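Which number is "the barrier" of this step, when several get quoted for one saddle point?

In `CC(=O)[N-:1][N+:6](C)=[CH2:7].CN(C)C(=O)[C:8]#[CH:4]>>CC(=O)[N:1]1[N:6](C)[CH2:7][C:8](C(=O)N(C)C)=[CH:4]1`, the bonds to be made are C7-C8 and N1-C4. In the same step C7-N6 drops to a single bond, and C8-C4 goes from a triple to a double bond. As drawn, N1 carries the acetyl group and the negative charge, N6 carries the methyl group and the positive charge, and C8 carries the dimethylamide group. The drawn product `CC(=O)N1C=C(C(=O)N(C)C)CN1C` holds a five-membered ring. The step drawn here, read from left to right, is a 1,3-dipolar cycloaddition of an azomethine imine to an alkyne.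

Three questions are open, and it helps to keep them apart. How high is the saddle point? How far does that figure move when the kind of energy changes? What becomes of it when the same structures go to other methods and into a continuum medium?

Let us fix the convention before any figure: energies are given in electronic energy at ωB97M-V/def2-TZVP//B3LYP-D3(BJ)/def2-SVP in the gas phase, unless something else is named, and a barrier is counted from the separated molecules. On that convention the step has a 7.7 kcal/mol barrier in electronic energy above the separated molecules at ωB97M-V/def2-TZVP//B3LYP-D3(BJ)/def2-SVP in the gas phase.

Now walk through the kinds of energy, one at a time. With the zero-point energy counted, the step has an 8.6 kcal/mol barrier in electronic energy with zero-point energy above the separated molecules at ωB97M-V/def2-TZVP//B3LYP-D3(BJ)/def2-SVP in the gas phase. Enthalpy gives an 8.4 kcal/mol barrier in enthalpy above the separated molecules at ωB97M-V/def2-TZVP//B3LYP-D3(BJ)/def2-SVP in the gas phase.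

The free energy of activation is the difference in Gibbs energy between the saddle point and the separated reactants at a chosen temperature and standard state. The first free-energy figure is a 21.1 kcal/mol barrier in free energy (harmonic, 1 atm) above the separated molecules at ωB97M-V/def2-TZVP//B3LYP-D3(BJ)/def2-SVP in the gas phase. Switching the standard state brings a 19.2 kcal/mol barrier in free energy (harmonic, 1 M) above the separated molecules at ωB97M-V/def2-TZVP//B3LYP-D3(BJ)/def2-SVP in the gas phase. The treatment of the low modes is the next choice, and it gives a 22.1 kcal/mol barrier in free energy (low modes after Grimme, 1 atm) above the separated molecules at ωB97M-V/def2-TZVP//B3LYP-D3(BJ)/def2-SVP in the gas phase. Its partner at the other standard state is a 20.2 kcal/mol barrier in free energy (low modes after Grimme, 1 M) above the separated molecules at ωB97M-V/def2-TZVP//B3LYP-D3(BJ)/def2-SVP in the gas phase. For comparison, going from electronic energy to free energy (harmonic, 1 M) at B3LYP-D3(BJ)/def2-SVP in the gas phase raises the barrier, counted from the separated molecules, by 11.5 kcal/mol.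

Now the method itself. With the saddle point and the minima on both sides kept as optimised at B3LYP-D3(BJ)/def2-SVP, the barrier in electronic energy above the separated molecules in the gas phase comes to 3.0 kcal/mol at B3LYP-D3(BJ)/def2-SVP, 3.0 kcal/mol at B3LYP-D3(BJ)/6-31G(d), 5.7 kcal/mol at M06-2X/6-31G(d), 5.6 kcal/mol at ωB97X-D/def2-SVP and 7.7 kcal/mol at ωB97M-V/def2-TZVP. Taken one by one, from B3LYP-D3(BJ)/def2-SVP to B3LYP-D3(BJ)/6-31G(d)//B3LYP-D3(BJ)/def2-SVP the barrier, counted from the separated molecules, moves by 0.0 kcal/mol, which counts as about the same; both barriers are in electronic energy in the gas phase. Next, with B3LYP-D3(BJ)/def2-SVP as the reference, M06-2X/6-31G(d)//B3LYP-D3(BJ)/def2-SVP gives a barrier, counted from the separated molecules, that is 2.7 kcal/mol higher, in electronic energy in the gas phase. Likewise, with B3LYP-D3(BJ)/def2-SVP as the reference, ωB97X-D/def2-SVP//B3LYP-D3(BJ)/def2-SVP gives a barrier, counted from the separated molecules, that is 2.6 kcal/mol higher, in electronic energy in the gas phase.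

The medium comes last. Going from the gas phase to a conductor-like polarizable continuum model of acetonitrile at B3LYP-D3(BJ)/def2-SVP, in electronic energy, raises the barrier, counted from the separated molecules, by 3.4 kcal/mol. In the same way, going from the gas phase to the SMD (solvation model based on density) continuum model of acetonitrile at B3LYP-D3(BJ)/def2-SVP, in electronic energy, raises the barrier, counted from the separated molecules, by 2.8 kcal/mol. Turning to the other solvent, going from the gas phase to a conductor-like polarizable continuum model of toluene at B3LYP-D3(BJ)/def2-SVP, in electronic energy, raises the barrier, counted from the separated molecules, by 1.8 kcal/mol. Likewise, going from the gas phase to the SMD (solvation model based on density) continuum model of toluene at B3LYP-D3(BJ)/def2-SVP, in electronic energy, raises the barrier, counted from the separated molecules, by 1.3 kcal/mol.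

Where does the step lead? The path shows a reaction energy in electronic energy between the minima at the two ends of the path at B3LYP-D3(BJ)/def2-SVP in the gas phase that comes to -58.0 kcal/mol. The step shows a reaction energy in electronic energy between the minima at the two ends of the path at ωB97M-V/def2-TZVP//B3LYP-D3(BJ)/def2-SVP in the gas phase that comes to -57.4 kcal/mol.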